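Two bonds have to be made in `O=C[C:4]([CH:6]=[CH2:9])=[CH2:7].FC[CH:1]=[O:2]>>O=C[C:4]1=[CH:6][CH2:9][C@H:1](CF)[O:2][CH2:7]1`: C9-C1 and C7-O2. What has to give way for them? Follow the drawn double bonds. C1-O2 drops to a single bond, C4-C7 drops to a single bond, C9-C6 drops to a single bond, and C6-C4 rises to a double bond.

Now read the two molecules. The diene `[CH2:9]=[CH:6][C:4](=[CH2:7])C=O` runs C7, C4, C6, C9, and it carries a formyl group on C4. The heterodienophile `[O:2]=[CH:1]CF` offers C1 and O2, and a fluoromethyl group stands on C1. Which end goes to which? The labels tell you: C9 meets C1, and C7 meets O2. Walk round the product `O=C[C:4]1=[CH:6][CH2:9][C@H:1](CF)[O:2][CH2:7]1` and you pass C4, C6, C9, C1, O2 and C7, a ring of six atoms, with the formyl group still on C4 and the fluoromethyl group on C1. The step drawn here, read from left to right, is a hetero-Diels-Alder reaction of a diene with a heterodienophile. The transition state has the endo shape, and its reacting atoms form a ring of six atoms.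

Here are the questions for today. How high is the barrier of this step? From where do you count it? And what happens to the number when the level of theory changes? You need one convention for what comes: unless the sentence names something else, read every energy as electronic energy at ωB97M-V/def2-TZVP on geometries from B3LYP-D3(BJ)/def2-SVP in the gas phase and every barrier as measured from the separated molecules.

Go from the separated molecules to the saddle point, and the calculation gives a barrier of 18.9 kcal/mol at ωB97M-V/def2-TZVP//B3LYP-D3(BJ)/def2-SVP in the gas phase, in electronic energy, above the separated molecules. Is that the barrier? It is one barrier, because one saddle point can carry several correct numbers.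

The two partners also form a complex, a minimum at the reactant end of the path. Count from that complex and you arrive at a barrier of 22.9 kcal/mol at ωB97M-V/def2-TZVP//B3LYP-D3(BJ)/def2-SVP in the gas phase, in electronic energy, above the complex of the two partners. How far apart do the two starting points lie? Take the level on which the geometries were optimised. Counted from the complex of the two partners the barrier in electronic energy at B3LYP-D3(BJ)/def2-SVP in the gas phase is 5.5 kcal/mol higher than counted from the separated molecules. Keep basis-set superposition in mind: with a double-zeta basis, partners that sit close use each other's basis functions, so the complex and the saddle point both come out a few kcal/mol too low relative to the separated molecules.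

Now hold the structures still and change the level. What do you get? Side by side, the barrier in electronic energy above the separated molecules in the gas phase, always with the saddle point and the minima on both sides as optimised at B3LYP-D3(BJ)/def2-SVP, comes to 13.0 kcal/mol at B3LYP-D3(BJ)/def2-SVP, 17.0 kcal/mol at B3LYP-D3(BJ)/def2-TZVP, 16.5 kcal/mol at ωB97X-D/def2-SVP, 20.1 kcal/mol at ωB97X-D/def2-TZVP and 18.9 kcal/mol at ωB97M-V/def2-TZVP. How does each one compare with the geometry's own level? Take them one at a time. With B3LYP-D3(BJ)/def2-SVP as the reference, B3LYP-D3(BJ)/def2-TZVP//B3LYP-D3(BJ)/def2-SVP gives a barrier, counted from the separated molecules, that is 4.0 kcal/mol higher, in electronic energy in the gas phase. Next, with B3LYP-D3(BJ)/def2-SVP as the reference, ωB97X-D/def2-SVP//B3LYP-D3(BJ)/def2-SVP gives a barrier, counted from the separated molecules, that is 3.5 kcal/mol higher, in electronic energy in the gas phase. Finally, with B3LYP-D3(BJ)/def2-SVP as the reference, ωB97X-D/def2-TZVP//B3LYP-D3(BJ)/def2-SVP gives a barrier, counted from the separated molecules, that is 7.1 kcal/mol higher, in electronic energy in the gas phase.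

Where does the step lead? The step shows a -22.2 kcal/mol reaction energy at ωB97M-V/def2-TZVP//B3LYP-D3(BJ)/def2-SVP in the gas phase, in electronic energy, between the minima at the two ends of the path. The path shows a -21.6 kcal/mol reaction energy at B3LYP-D3(BJ)/def2-SVP in the gas phase, in electronic energy, between the minima at the two ends of the path.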